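`CCC[NH2+:4][BH3-:3].C[C@@H](Br)[CH:1]=[O:2]>>CCC[NH:4][BH2:3].C[C@@H](Br)[CH2:1][OH:2]`

`C1CC1[NH2+:4][BH3-:3].C[C@H](Br)[CH:1]=[O:2]>>C1CC1[NH:4][BH2:3].C[C@H](Br)[CH2:1][OH:2]`

The two reactions shown share their class: either one, taken from left to right as drawn, is a transfer of two hydrogens from an amine borane to a carbonyl group.

The propyl member and the cyclopropyl member share the same set of bond changes and the same atoms around them. Each left-hand side holds an amine borane and an aldehyde. In the amine borane, N4 bears H4 and a formal positive charge, while B3 bears H3 and a formal negative charge. In the aldehyde, C1 is double-bonded to O2 and joined to a carbon that bears bromine and a methyl group; this carbon is drawn with opposite configuration in the two members. Each right-hand side holds two neutral molecules: one with N4 bonded to B3, and an alcohol in which the former H3 stands on C1 and the former H4 on O2. The right-hand side has two bonds that the left-hand side lacks, H4-O2 and H3-C1. H4-N4 and B3-H3 are gone, and C1-O2 drops to a single bond. The group that is changed sits directly on N4, an atom whose bonds change, on both sides of each reaction. In the propyl member it is an open chain of three carbons, attached through its end carbon; in the cyclopropyl member it is a ring of three carbons, attached through one ring carbon.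

The four reaction energies are electronic energies, computed for the gas phase; which member has the lower, that is the more negative, reaction energy is said only for differences above 1.0 kcal/mol; both reaction energies are defined alike: the difference between the separate, relaxed molecules of the two sides, with the left-hand side subtracted; the same structures, those optimised at B3LYP-D3(BJ)/def2-SVP, are used at both levels.

The propyl member has a reaction energy of -24.0 kcal/mol at B3LYP-D3(BJ)/def2-SVP, the cyclopropyl member one of -24.6 kcal/mol: too close to call, the difference being 0.6 kcal/mol.

At ωB97M-V/def2-TZVP the propyl member shows a reaction energy of -24.7 kcal/mol, the cyclopropyl member one of -25.8 kcal/mol; the difference comes to 1.1 kcal/mol, and the lower value belongs to the cyclopropyl member.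

Subtracting the propyl member's reaction energy from the cyclopropyl member's gives the energy of a formal exchange: the cyclopropyl member's reaction forwards, the propyl member's backwards.

Between B3LYP-D3(BJ)/def2-SVP and ωB97M-V/def2-TZVP the shifts in reaction energy are -0.7 kcal/mol for the propyl member, -1.2 kcal/mol for the cyclopropyl member; the difference reads -0.6 kcal/mol at B3LYP-D3(BJ)/def2-SVP and -1.1 kcal/mol at ωB97M-V/def2-TZVP and so changes by 0.5 kcal/mol.

Within the class (275 counted pairs from 255 reactions), the median shift of a reaction energy is 1.7 kcal/mol in size, the median change of a difference 0.5 kcal/mol; eight in ten differences change by 1.3 kcal/mol or less; a lower member can be named at B3LYP-D3(BJ)/def2-SVP in 200 pairs: at ωB97M-V/def2-TZVP the same member is lower in 185, the other in none, and the call is too close in 15; this pair was itself counted for the class.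

If a further pair from the class is to be judged, the difference at B3LYP-D3(BJ)/def2-SVP is kept as the estimate at ωB97M-V/def2-TZVP, with 1.3 kcal/mol either way covering eight cases out of ten; in 185 of the 200 ranked pairs the lower member stays the same; single reaction energies are shifted at least twice as much, 1.7 kcal/mol against 0.5 kcal/mol in the median; agreement between the two settings is counted; the accuracy of either level is a separate matter.

This pair: a change of 0.5 kcal/mol in the difference, within the 1.3 kcal/mol that covers eight pairs in ten; at B3LYP-D3(BJ)/def2-SVP no lower member can be named, while at ωB97M-V/def2-TZVP the cyclopropyl member lies lower.

How often such an estimate holds was counted on some computed cases of the class; for further cases it may hold less often.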